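`C[C:2](=O)[O:1]/[CH:3]=[C:5](/C1OCCO1)[C:7](C)=[O:9]>>C[C:2](=O)[O:9]/[C:7](C)=[C:5](/C1OCCO1)[CH:3]=[O:1]`

`C[C:2](=O)[O:1]/[CH:3]=[C:5](/CC#N)[C:7](C)=[O:9]>>C[C:2](=O)[O:9]/[C:7](C)=[C:5](/CC#N)[CH:3]=[O:1]`

Read from left to right, both reactions drawn here are of one class: each is a 1,5-shift of an acyl group between the two oxygens of an enol ester of a 1,3-dicarbonyl compound.

The reacting core is the same in the 1,3-dioxolan-2-yl member and the cyanomethyl member. An acetyl group, with C2 as its carbonyl carbon, sits on the enol oxygen O1. O1 is attached to C3, which carries one hydrogen and is double-bonded to C5. C5 also bears C7, the carbonyl carbon of a methyl ketone, whose oxygen is O9. In both reactions the new bond O9-C2 forms and O1-C2 breaks. In the same step C3-O1 rises to a double bond and O9-C7 drops to a single bond, while C7-C5 rises to a double bond and C5-C3 drops to a single bond.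

The one group that differs stands on C5, an atom next to both C3 and C7. In the 1,3-dioxolan-2-yl member this group is a five-membered ring holding two oxygens, attached through the carbon between them. In the cyanomethyl member it is a methylene carrying a cyano group. Each product is an enol acetate: the acetyl group sits on O9, C7 keeps its methyl group, and C3 is an aldehyde carbon attached to C5.

Two barriers that lie 1.0 kcal/mol or less apart count as too close to call; both members' barriers are counted from the reactant at its lowest located minimum; the energies in both media rest on the geometries optimised in the gas phase; the kind of energy and the level stay the same throughout: electronic energy, at B3LYP-D3(BJ)/def2-SVP.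

In the gas phase one finds a barrier of 13.0 kcal/mol for the 1,3-dioxolan-2-yl member and of 18.0 kcal/mol for the cyanomethyl member; between the two lies a gap of 5.0 kcal/mol, the 1,3-dioxolan-2-yl member being the lower.

The 1,3-dioxolan-2-yl member comes to a barrier of 13.1 kcal/mol in a conductor-like polarizable continuum model of toluene, the cyanomethyl member to one of 18.0 kcal/mol; the 1,3-dioxolan-2-yl member's is the lower by 4.9 kcal/mol.

The change from the gas phase to the conductor-like model of toluene moves the 1,3-dioxolan-2-yl member's barrier by +0.1 kcal/mol and the cyanomethyl member's by 0.0 kcal/mol; the gap, the cyanomethyl member's barrier less the 1,3-dioxolan-2-yl member's, goes from +5.0 kcal/mol to +4.9 kcal/mol: a move of 0.1 kcal/mol.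

With 311 pairs of 235 reactions of this class counted, the sizes of the moves have these medians: 0.3 kcal/mol for a barrier, 0.2 kcal/mol for a gap; for eight of ten gaps the move is 0.5 kcal/mol or less; 175 of the pairs have a gap that is called in the gas phase: in the conductor-like model of toluene the order is kept in 158 of these, turned round in none and too close to call in 17; this pair is among those counted.

For a further pair of this class, the gap in the gas phase carries over to the conductor-like model of toluene as it is, within 0.5 kcal/mol in eight cases of ten; a barrier by itself moves by 0.3 kcal/mol in the median, more than a gap (0.2 kcal/mol) but less than twice as far; these numbers leave aside how near the continuum model comes to the truth.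

The gap of this pair moves by 0.1 kcal/mol, which lies within the 0.5 kcal/mol of eight in ten; the 1,3-dioxolan-2-yl member has the lower barrier in the gas phase and in the conductor-like model of toluene alike: the order holds.

How often such an estimate holds was counted on some computed cases of the class; for further cases it may hold less often.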